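A: In `N#Cc1ccc([C:1]2([C:4](=[O:5])[N-:2][Br:8])CCC2)cc1>>N#Cc1ccc([C:1]2([N:2]=[C:4]=[O:5])CCC2)cc1.[Br-:8]` the bond C1-N2 forms, while C1-C4 and N2-Br8 break. As drawn, from left to right, this step is a Hofmann rearrangement of an N-haloamide anion to an isocyanate and a halide ion.

B: Read me the left side. What does C1 carry?

A: C1 is a member of a four-membered carbon ring and also carries a benzene ring with a cyano group. Its remaining neighbour is C4, the carbonyl carbon. C4 is double-bonded to O5 and single-bonded to N2, and N2 bears the negative charge and the bromine atom Br8.

B: And the right side?

A: C1 now holds N2, and C4 has no bond to C1. C4-N2 rises to a double bond, and C4 keeps its double bond to O5. Br8 stands alone as the bromide ion, with the negative charge. The four-membered ring and the benzene ring stand unchanged as drawn.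

B: Then here are the open questions. How high is the saddle point on the way there? From which zero is that height counted? And how much does the number depend on the level at the same geometries?

A: Take the height. Throughout, energies are given in electronic energy at ωB97M-V/def2-TZVP//B3LYP-D3(BJ)/ma-def2-SVP (with p functions on hydrogen) in a conductor-like polarizable continuum model of water and a barrier is counted from the reactant at its lowest located minimum, unless something else is named; the geometries were optimised in that medium too. Between reactant and product, the calculation finds a barrier that comes to 19.9 kcal/mol in electronic energy above the reactant at its lowest located minimum at ωB97M-V/def2-TZVP//B3LYP-D3(BJ)/ma-def2-SVP (with p functions on hydrogen) in a conductor-like polarizable continuum model of water.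

B: The path also starts from a minimum of its own, at the reactant end. What does a count from that point give?

A: That count yields a barrier that comes to 19.9 kcal/mol in electronic energy above the minimum at the reactant end of the path at ωB97M-V/def2-TZVP//B3LYP-D3(BJ)/ma-def2-SVP (with p functions on hydrogen) in a conductor-like polarizable continuum model of water.

B: Now the level. Keep the same geometries and change the level. What comes out?

A: The barrier in electronic energy above the reactant at its lowest located minimum in a conductor-like polarizable continuum model of water, always with the saddle point and the minima on both sides as optimised at B3LYP-D3(BJ)/ma-def2-SVP (with p functions on hydrogen), comes to 14.4 kcal/mol at B3LYP-D3(BJ)/ma-def2-SVP (with p functions on hydrogen), 13.0 kcal/mol at B3LYP-D3(BJ)/def2-TZVP, 19.0 kcal/mol at M06-2X/def2-TZVP, 17.1 kcal/mol at PBE0-D3(BJ)/def2-TZVP and 19.9 kcal/mol at ωB97M-V/def2-TZVP.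

B: Where does the step lead?

A: The path ends with a reaction energy of -42.1 kcal/mol in electronic energy between the minima at the two ends of the path at B3LYP-D3(BJ)/ma-def2-SVP (with p functions on hydrogen) in a conductor-like polarizable continuum model of water. The step has a reaction energy of -39.0 kcal/mol in electronic energy between the minima at the two ends of the path at ωB97M-V/def2-TZVP//B3LYP-D3(BJ)/ma-def2-SVP (with p functions on hydrogen) in a conductor-like polarizable continuum model of water.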